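Take the reaction as drawn, `COC(=O)[c:1]1c(=O)o[cH:9][cH:8][cH:4]1.CS[CH:7]=[CH2:3]>>COC(=O)[C@:1]12C(=O)O[C@H:9]([CH:8]=[CH:4]1)[C@@H:7](SC)[CH2:3]2`, and read off which groups sit on or next to the reacting atoms. As drawn, from left to right, this step is a Diels-Alder reaction of a 2-pyrone with an alkene. What do you see on the left? You see a six-membered ring of five carbons and one oxygen, with a ring carbonyl carbon bonded to that oxygen. C1 carries the methyl ester group and stands between the ring carbonyl carbon and C4. C9 is bonded to the ring oxygen, to C8 and to one hydrogen, and C8 and C4 carry one hydrogen each. What about the partner? It has two alkene carbons: C7 carries a methylthio group and one hydrogen, and C3 is a methylene end. Which bonds are new on the product side? You find two, C1-C3 and C9-C7. And which are gone? No pair of atoms comes apart. C1-C4 drops to a single bond, C8-C9 drops to a single bond, and C3-C7 drops to a single bond, while C4-C8 rises to a double bond. What do you have on the right, then? You have one bicyclic molecule with C1 and C9 as its bridgeheads, joined by three bridges of two atoms each: the ring carbonyl carbon with the ring oxygen, C4 with C8, and C3 with C7. C1 keeps the methyl ester group and now has four carbon neighbours. C7 keeps the methylthio group and is bonded to C9, which still carries the ring oxygen.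

A reaction energy is the difference between the separate, relaxed molecules of the two sides; both levels are run on one set of geometries, from B3LYP-D3(BJ)/def2-SVP; the energies are electronic, in the gas phase. This step's reaction energy is -24.3 kcal/mol at B3LYP-D3(BJ)/def2-SVP and -16.9 kcal/mol at B3LYP-D3(BJ)/def2-TZVP; that is a shift of +7.4 kcal/mol. In this class, with 317 steps counted, the shift has a median of +7.0 kcal/mol, eight of ten from +6.2 kcal/mol to +8.4 kcal/mol; among those counted, this step lies inside that span. For a further step of this class, the estimate of the reaction energy at B3LYP-D3(BJ)/def2-TZVP is the value at B3LYP-D3(BJ)/def2-SVP plus 7.0 kcal/mol; the margin is 1.4 kcal/mol, that span's farthest reach from its median; it is the shift's spread that the margin measures: how near either level comes to the true value is another matter. Worked on this step, -24.3 kcal/mol plus 7.0 kcal/mol makes -17.3 kcal/mol; at B3LYP-D3(BJ)/def2-TZVP the calculation gives -16.9 kcal/mol; the difference, 0.4 kcal/mol, is inside the margin. For steps of this kind the more reliable ωB97M-V/def2-TZVP puts the reaction energy about 12 kcal/mol lower than B3LYP-D3(BJ)/def2-TZVP does, which would make it about -29 kcal/mol for this step.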